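What can a drawing settle before any energy is known? Start with one member, written as a reaction: `COC(C[C@@:7]1([F:5])[N:8]=[N:9]1)OC>>COC(C[C:7][F:5])OC.[N:8]#[N:9]`. The other three reactants are `C[Si](C)(C)OC[C:7]1(F)[N:8]=[N:9]1`, `CC(C)(C)OC[C:7]1(F)[N:8]=[N:9]1` and `F[C:7]1(CC2CCCC2)[N:8]=[N:9]1`. Each of the four holds a three-membered ring of one carbon and two nitrogens, with a double bond between the nitrogens. The ring carbon is C7 throughout, and the nitrogens are N8 and N9. C7 carries a fluorine and a methylene carbon, and these two neighbours are common to every member.

Which bonds have to go? C7-N8 breaks and C7-N9 breaks, in all four drawings. N8 and N9 leave as dinitrogen, with the bond between them drawn double in the ring and triple in the product. C7 keeps its fluorine and its methylene carbon, and ends with two bonds in place of four. Nothing else in the molecule is drawn differently on the two sides of the arrow.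

What, then, differs? All the variation lies beyond the methylene carbon, and the atom that varies is two bonds from C7. Two members have an oxygen there. In the trimethylsiloxy member that oxygen goes on to a silicon with three methyl groups; in the tert-butoxy member it goes on to a carbon with three methyl groups. The other two members have a carbon there. In the dimethoxymethyl member that carbon bears two methoxy groups, and those oxygens stand three bonds from C7. In the cyclopentyl member that carbon belongs to a five-membered ring of carbons, and the group holds no oxygen at all. The drawings therefore give two pairs: oxygen on the methylene carbon, and carbon on the methylene carbon. They are silent on whether that division shows up in any computed quantity. A sceptic has to ask about each quantity in turn and take the numbers as they come.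

Before the first energy, the terms have to be fixed: the level is ωB97M-V/def2-TZVP//B3LYP-D3(BJ)/def2-SVP in the gas phase and the energies are given in electronic energy, unless something else is named; a barrier is counted from the reactant at its lowest located minimum. How high is the barrier in each member, and do the four differ at all? The calculation ranks them in rising order of the barrier in electronic energy above the reactant at its lowest located minimum at ωB97M-V/def2-TZVP//B3LYP-D3(BJ)/def2-SVP in the gas phase: the trimethylsiloxy member, 34.6 kcal/mol; the cyclopentyl member, 37.3 kcal/mol, and the tert-butoxy member, 37.3 kcal/mol, and the dimethoxymethyl member, 38.0 kcal/mol, about the same. Those values cover a range of 3.4 kcal/mol between the lowest and the highest value of the barrier in electronic energy above the reactant at its lowest located minimum at ωB97M-V/def2-TZVP//B3LYP-D3(BJ)/def2-SVP in the gas phase in the series.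

A barrier is one height on the path. Which other quantity changes from member to member along with it? Begin with the reaction energy: what does each step cost overall? The calculation assigns a reaction energy of 8.4 kcal/mol in electronic energy between the separate, relaxed molecules of the two sides at ωB97M-V/def2-TZVP//B3LYP-D3(BJ)/def2-SVP in the gas phase for the dimethoxymethyl member. Next comes a reaction energy of 6.5 kcal/mol in electronic energy between the separate, relaxed molecules of the two sides at ωB97M-V/def2-TZVP//B3LYP-D3(BJ)/def2-SVP in the gas phase for the trimethylsiloxy member. Beside these stands a reaction energy of 6.9 kcal/mol in electronic energy between the separate, relaxed molecules of the two sides at ωB97M-V/def2-TZVP//B3LYP-D3(BJ)/def2-SVP in the gas phase for the tert-butoxy member. There remains a reaction energy of 7.9 kcal/mol in electronic energy between the separate, relaxed molecules of the two sides at ωB97M-V/def2-TZVP//B3LYP-D3(BJ)/def2-SVP in the gas phase for the cyclopentyl member.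

Energies leave open what the saddle point looks like. Its structure comes next, and with it a definition: the charges are IAO charges and the bond orders are of Wiberg's kind, in the IAO basis, at B3LYP-D3(BJ)/def2-SVP. Where on the path does that saddle point lie? The transition state is early in all four members.

The bonds C7-N8 and C7-N9 are drawn alike, as two ring bonds to one carbon. Are they alike at the saddle point, and does the group on the methylene carbon alter the answer? C7-N9 at the transition state of the dimethoxymethyl member, 2.03 Å, is longer than C7-N8, 1.73 Å, and C7-N9 at the transition state of the trimethylsiloxy member, 2.01 Å, is longer than C7-N8, 1.73 Å. In the remaining pair, C7-N9 at the transition state of the tert-butoxy member, 2.01 Å, is longer than C7-N8, 1.72 Å, and C7-N8 at the transition state of the cyclopentyl member, 1.72 Å, is shorter than C7-N9, 2.03 Å.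

One atom is left to ask about, the carbon that loses both nitrogens. Does its charge at the saddle point shift with the group two bonds away, and do the two pairs from the drawings separate? The optimised structures show C7 with a charge of 0.23 e at the transition state of the dimethoxymethyl member and C7 with a charge of 0.20 e at the transition state of the trimethylsiloxy member. Alongside them stand C7 with a charge of 0.21 e at the transition state of the tert-butoxy member and C7 with a charge of 0.23 e at the transition state of the cyclopentyl member.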